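Read from the labels of `COC(=O)[C:8]([C:7](C1CCC1)=[CH2:5])=[N+:4]=[N-:3]>>COC(=O)[C:8]1=[C:7](C2CCC2)[CH2:5][N:3]=[N:4]1`, the bond that has to be made is C5-N3, and the three that have to change their drawn order are C5-C7, C7-C8 and C8-N4. The step drawn here, read from left to right, is a 1,5-electrocyclisation of a vinyldiazo compound to a 3H-pyrazole. The reactant is a methyl ester whose carbonyl carbon is attached to C8. C8 is the diazo carbon: it is double-bonded to N4, which bears the formal positive charge, and N4 is double-bonded to the terminal N3, which bears the formal negative charge. C8 also carries the alkenyl carbon C7, which holds a cyclobutyl group and a double bond to the methylene end C5. The product is a five-membered ring with two adjacent nitrogens and a methylene carbon in it. The new bond C5-N3 joins the methylene end to the terminal nitrogen, and the drawing shows no bond broken outright. C5-C7 drops to a single bond, which leaves C5 flanked by C7 and N3. C7-C8 rises to a double bond inside the ring. The link between C8 and N4 is drawn single on the product side, and N3 and N4 are formally neutral there. The comparison is of electronic energies in the gas phase; by reaction energy is meant the difference between the reactant and the product, each at its lowest located minimum; one set of geometries, optimised at B3LYP-D3(BJ)/def2-SVP, serves both levels. This step's reaction energy is -4.5 kcal/mol at B3LYP/def2-SVP and -3.8 kcal/mol at B3LYP-D3(BJ)/def2-SVP: a shift of +0.7 kcal/mol. In this class, with 97 steps counted, the median shift is +0.4 kcal/mol, with eight of ten between 0.0 kcal/mol and +0.7 kcal/mol; among those counted, this step lies at the upper end of that span. Given a further step of the class, its reaction energy at B3LYP/def2-SVP plus 0.4 kcal/mol stands for the one at B3LYP-D3(BJ)/def2-SVP, give or take 0.4 kcal/mol, that span's farthest reach from its median; the margin tells how well the one level can stand in for the other in this class, not how accurate either is. On this step: -4.5 kcal/mol plus 0.4 kcal/mol gives -4.1 kcal/mol; at B3LYP-D3(BJ)/def2-SVP the calculation gives -3.8 kcal/mol, 0.3 kcal/mol away, inside the margin.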